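Look at `Fc1cc(F)cc([C@@H:5]2[CH:9]=[CH:2][CH:8]=[CH:1]2)c1>>Fc1cc(F)cc([C:5]2=[CH:9][CH:2]=[CH:8][CH2:1]2)c1` and name the bonds that have to be made and broken: H5-C1 has to form and H5-C5 has to break. Which atoms are these? C5 is the ring carbon that holds the aryl group, a benzene ring with two fluorine atoms, and it also holds the hydrogen H5. C1 is bonded directly to C5 in the five-membered ring, so H5 passes from one ring carbon to the adjacent one.

Now walk around that ring for yourself: C5, C9, C2, C8, C1 and back to C5. As drawn, the reactant has two double bonds, C9-C2 and C8-C1, and the single bond C2-C8 joins them. C5 stands outside that chain and carries four single bonds. What has to happen to the double bonds when H5 leaves C5? C5 keeps three neighbours, the aryl group, C1 and C9, and C5-C9 rises to a double bond. C9-C2 drops to a single bond. C2-C8 rises to a double bond. C8-C1 drops to a single bond. C1 began with one hydrogen and a double bond; in the product it holds two hydrogens and has single bonds alone.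

Count again and you still find two double bonds in the ring, now C5-C9 and C2-C8. Does the ring open? No: all five ring atoms stay in it, and the aryl group stays on C5. The aryl ring and its fluorine atoms carry none of the changing bonds, so everything that happens here happens in the five-membered ring and at H5.

How high is the barrier for this hydrogen shift?

Each number in a solvent rests on single points at the gas-phase geometries, in electronic energy at B3LYP-D3(BJ)/def2-SVP, and is set against the gas phase; the barrier is counted from the minimum at the reactant end of the path; up to 0.5 kcal/mol counts as about the same. For the shift of H5 from C5 to C1, the calculation gives a barrier of 23.0 kcal/mol in the gas phase. In acetonitrile the conductor-like model lowers the barrier by 0.9 kcal/mol and SMD lowers it by 1.6 kcal/mol. In toluene the conductor-like model lowers the barrier by 0.5 kcal/mol and SMD lowers it by 0.8 kcal/mol: the first counts as about the same as in the gas phase. Acetonitrile and toluene leave the barrier about where the other does, 0.4 kcal/mol apart, both in the conductor-like model. Charges are IAO charges. The named atoms, as drawn, are the ring carbons C1, C2, C5, C8 and C9 and the hydrogen H5, and at them H5-C1 forms, H5-C5 breaks, C5-C9 and C2-C8 rise to double bonds, and C9-C2 and C8-C1 drop to single bonds. Signs aside, the named atoms bear 0.22 e more charge at the transition state than at the reactant end of the path. Take 100 steps computed alike whose named atoms bear over 0.10 e more charge, signs aside, at the transition state: acetonitrile in the conductor-like model lowers the barrier in 64 of them, leaves it about the same in 20 and raises it in 16; this step is among the 64 with the lower barrier; in SMD acetonitrile lowers this step's barrier.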